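Start with the groups around the four-membered ring in this reaction: `C[C:1]1(C)[C:5](=O)[CH:3]=[C:4]1c1ccccc1>>C[C:1](C)=[C:4](c1ccccc1)[CH:3]=[C:5]=O`. As drawn, from left to right, this step is an electrocyclic ring opening of a cyclobutenone to a vinylketene.

What sits on the reacting atoms? C1 is a saturated ring carbon carrying two methyl groups, and it bears no hydrogen. C4, its neighbour in the ring, carries the phenyl group. C3 carries one hydrogen. C5 is the carbonyl carbon, doubly bonded to its oxygen. Walk round the ring of the reactant and you meet the four carbons as C1, C5, C3, C4, and then you are back at C1. So the carbonyl carbon has the dimethyl carbon on one side and the alkene carbon C3 on the other, and the phenyl group stands on the other alkene carbon, C4.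

Which bonds change? Four of them do, and you can read all four off the two drawings. C1-C5, the ring bond between the dimethyl carbon and the carbonyl carbon, breaks, and the ring is open. That is the one bond lost outright. No bond forms between atoms that were apart in the reactant: the other three changes lie on bonds already drawn. C3-C4, the ring double bond, drops to a single bond.

What is new in the product? It is an open chain with two new double bonds. C1-C4 rises to a double bond, so C1 now bears its two methyl groups at the end of an alkene, with the phenyl group on C4. C3-C5 rises to a double bond, so C5 now bears two double bonds, one to C3 and one to its oxygen.

Counted from the reactant at its lowest located minimum: electronic energies, gas phase, geometries from B3LYP-D3(BJ)/def2-SVP throughout. From B3LYP-D3(BJ)/def2-SVP to B3LYP-D3(BJ)/def2-TZVP this step's barrier goes from 28.0 kcal/mol to 26.8 kcal/mol: by -1.2 kcal/mol. Of its class 578 steps are computed alike: for them that move has a median of -1.3 kcal/mol, and eight of ten lie between -2.1 kcal/mol and -0.7 kcal/mol: this step lies inside that span. The barrier at B3LYP-D3(BJ)/def2-SVP with the class's median added came within 0.8 kcal/mol of the barrier at B3LYP-D3(BJ)/def2-TZVP in eight of ten or more of these steps: allow for as much on a next step of the class. For this step too the sum came within the allowance: 26.7 kcal/mol, 0.1 kcal/mol from its barrier at B3LYP-D3(BJ)/def2-TZVP.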